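What sits on the reacting atoms of `C/[CH:9]=[CH:7]\O.N[CH:5]=[O:2]>>C[C@@H:9]1[C@H:5](N)[O:2][C@@H:7]1O`? A methyl group stands on C9 and a hydroxyl group on C7, drawn cis across the double bond of the enol. An amino group and one hydrogen stand on C5, the carbonyl carbon of formamide, and O2 is its carbonyl oxygen.

The class of this step gathers steps that start from two molecules, drawn from a public data set and recomputed alike, in each of which, as here, a carbon-carbon bond forms, a carbon-oxygen bond forms, a carbon-carbon double bond becomes a single bond and a carbon-oxygen double bond becomes a single bond. In the steps of one class the same bonds change and the same ones share an atom; the members have at most 10 non-hydrogen atoms.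

Which bonds change? Two bonds form. C9-C5 joins the methyl-bearing end of the enol to the carbonyl carbon, and C7-O2 joins the hydroxyl-bearing end to the carbonyl oxygen. C7-C9 drops to a single bond. C5-O2 drops to a single bond as well.

What shape do the reacting atoms take on the way? At the saddle point they form a ring of four atoms.

What is new in the product? It is an oxetane, with O2 as the ring oxygen between C5 and C7. C5 now bears nitrogen and oxygen, C7 bears two oxygens, and C9 bears two ring carbons beside its methyl group. Each of these three carbons is drawn with a defined configuration.

Counted from the separated molecules: electronic energies, gas phase, geometries from B3LYP-D3(BJ)/def2-SVP throughout.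

-0.8 kcal/mol: by so much this step's barrier moves from M06-2X/def2-TZVP, 49.2 kcal/mol, to ωB97M-V/def2-TZVP, 48.4 kcal/mol. The 193 steps of its class computed alike show -1.5 kcal/mol in the median for that change, eight of ten between -2.3 kcal/mol and -0.9 kcal/mol: this step lies over the upper end of that span. For a next step computed alike expect the barrier at ωB97M-V/def2-TZVP within 0.8 kcal/mol of its barrier at M06-2X/def2-TZVP plus the class's median: eight of ten or more of the counted steps lay inside. Taken as it is, this step's barrier at M06-2X/def2-TZVP misses the one at ωB97M-V/def2-TZVP by 0.8 kcal/mol; the sum with the median, 47.7 kcal/mol, is 0.7 kcal/mol off, within the allowance; that allowance is the span's longer side from the median: a step can lie beyond the end nearer the median and within the allowance. The 193 steps counted include this step.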